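The bonds to be made join the two ends of `[CH:7]#[N+:2][CH2-:4]`, C7 and C4, to the two carbons of the triple bond in `CC(=O)OC[C:9]#[C:1]C`, C9 and C1. C7 carries one hydrogen and C4 carries two. C9 carries the methylene group that leads to the ester oxygen, and C1 carries the methyl group. Both molecules have two different ends, so two pairings are open.

One pairing is path 2, drawn as `[CH:7]#[N+:2][CH2-:4].CC(=O)OC[C:9]#[C:1]C>>CC(=O)OC[C:9]1=[C:1](C)[CH2:4][N:2]=[CH:7]1`. Here C7-C9 forms and C4-C1 forms. The other pairing is path 1, drawn as `[CH:7]#[N+:2][CH2-:4].CC(=O)OC[C:9]#[C:1]C>>CC(=O)OC[C:9]1=[C:1](C)[CH:7]=[N:2][CH2:4]1`. Here C7-C1 forms and C4-C9 forms. No bond has to break. C9-C1 and N2-C7 are drawn triple at the start and double in both products. Each product is a ring of five atoms. N2 stands between C7 and C4 in both rings. In `CC(=O)OC[C:9]1=[C:1](C)[CH2:4][N:2]=[CH:7]1` C4 is bonded to the methyl-bearing C1, and in `CC(=O)OC[C:9]1=[C:1](C)[CH:7]=[N:2][CH2:4]1` C4 is bonded to C9.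

Three things stay open. How far have the new bonds come at each saddle point? How high is each barrier? And what tells the two saddle points apart?

Take the bonds. By bond order is meant the Wiberg bond order in the IAO basis, by charge the IAO charge, at B3LYP-D3(BJ)/def2-SVP. Start with path 2 and its new bonds, C7-C9 and C4-C1. How far has each come at the saddle point? C7-C9 has made 18% of its change in bond order at the transition state of path 2, and C4-C1 has made 21% of its change in bond order. Does one of them stand ahead of the other? C4-C1 and C7-C9 are about equally far along at the transition state of path 2.

Path 1 pairs the atoms the other way round, and the same two questions apply to C7-C1 and C4-C9. C7-C1 has made 20% of its change in bond order at the transition state of path 1, and C4-C9 has made 19% of its change in bond order. Does either bond stand ahead here? At the transition state of path 1, C7-C1 and C4-C9 are about equally far along. Where do the two saddle points stand on the way from the starting molecules to the rings? The transition state is early in both paths.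

Both paths start from the same two molecules, and the energies can now be taken up. The level is ωB97M-V/def2-TZVP//B3LYP-D3(BJ)/def2-SVP in the gas phase and the energies are given in electronic energy, unless something else is named; a barrier is counted from the separated molecules. How high is the saddle point of each path? The barrier in electronic energy above the separated molecules at ωB97M-V/def2-TZVP//B3LYP-D3(BJ)/def2-SVP in the gas phase on path 2, 9.0 kcal/mol, and that on path 1, 9.4 kcal/mol, are about the same.

What does the gap come to? The barrier in electronic energy above the separated molecules at ωB97M-V/def2-TZVP//B3LYP-D3(BJ)/def2-SVP in the gas phase of path 1 and that of path 2 lie 0.4 kcal/mol apart, which counts as about the same. On the verdict, path 2 and path 1 lie too close to name a winner.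

The two rings differ in which end of the ring nitrogen's neighbours meets which carbon. Where does each ring lie relative to the starting molecules? The reaction energy in electronic energy between the separate, relaxed molecules of the two sides at ωB97M-V/def2-TZVP//B3LYP-D3(BJ)/def2-SVP in the gas phase on path 2, -96.4 kcal/mol, and that on path 1, -95.7 kcal/mol, are about the same.

Now the charges at the saddle points, starting with the two ends that came from `[CH:7]#[N+:2][CH2-:4]`. The two paths are about the same in the charge on C7 and the charge on C4, all at the transition state. C9 and C1 remain to be set side by side. The calculation finds -0.08 e on C9 at the transition state of path 2 beside -0.07 e on C1. For the other pairing, the same two atoms carry -0.03 e on C1 at the transition state of path 1 beside -0.12 e on C9.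

One last pair of barriers comes from the method that gave the structures. The barrier in electronic energy above the separated molecules at B3LYP-D3(BJ)/def2-SVP in the gas phase on path 2, 6.9 kcal/mol, and that on path 1, 7.1 kcal/mol, are about the same.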